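The question is how high the saddle point of the step `O=C1CC[N+:4](=[CH2:9])[N-:8]1.Brc1ccc([C:2]#[CH:7])cc1>>O=C1CC[N:4]2[CH2:9][C:2](c3ccc(Br)cc3)=[CH:7][N:8]12` lies at each of four levels, and how far those numbers differ from one another.

Two bonds have to be made, C9-C2 and N8-C7. Nothing is broken outright: C9-N4 drops to a single bond, and C2-C7 drops from a triple to a double bond. The first reactant, `[CH2:9]=[N+:4]1CCC(=O)[N-:8]1`, is a five-membered ring with a carbonyl group. Inside that ring N4 and N8 are neighbours; N4 carries the positive formal charge and the methylene carbon C9 outside the ring, while N8 carries the negative formal charge and is joined to the carbonyl carbon. The second reactant, `[CH:7]#[C:2]c1ccc(Br)cc1`, is a terminal alkyne: C7 carries the hydrogen and C2 carries the bromophenyl ring. C9 ends up on C2 and N8 on C7, so a new ring closes through N4, C9, C2, C7 and N8, and both formal charges are gone. The step drawn here, read from left to right, is a 1,3-dipolar cycloaddition of an azomethine imine to an alkyne.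

The saddle point and the minima on both sides were optimised at B3LYP-D3(BJ)/def2-SVP, and every other level is a single point on those geometries. How high is the barrier at the level of the optimisation, and what does each single point give? How far does each of those values stand from the reference?

For the energies that come next, unless something else is named, barriers are counted from the separated molecules and given in electronic energy, in the gas phase, at B3LYP-D3(BJ)/def2-SVP. The calculation gives the step a barrier of 6.7 kcal/mol at B3LYP-D3(BJ)/def2-SVP in the gas phase, in electronic energy, above the separated molecules. The first single point yields a barrier of 13.9 kcal/mol at B3LYP/6-31G(d)//B3LYP-D3(BJ)/def2-SVP in the gas phase, in electronic energy, above the separated molecules. The second assigns the step a barrier of 11.7 kcal/mol at M06-2X/def2-TZVP//B3LYP-D3(BJ)/def2-SVP in the gas phase, in electronic energy, above the separated molecules. The third yields a barrier of 12.6 kcal/mol at ωB97X-D/def2-TZVP//B3LYP-D3(BJ)/def2-SVP in the gas phase, in electronic energy, above the separated molecules.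

Now the whole step, from the two reactants to the fused product. At the level of the optimisation it has a reaction energy of -62.3 kcal/mol at B3LYP-D3(BJ)/def2-SVP in the gas phase, in electronic energy, between the separate, relaxed molecules of the two sides. The first single point assigns it a reaction energy of -54.1 kcal/mol at B3LYP/6-31G(d)//B3LYP-D3(BJ)/def2-SVP in the gas phase, in electronic energy, between the separate, relaxed molecules of the two sides. The second yields a reaction energy of -56.4 kcal/mol at M06-2X/def2-TZVP//B3LYP-D3(BJ)/def2-SVP in the gas phase, in electronic energy, between the separate, relaxed molecules of the two sides. The third gives a reaction energy of -59.5 kcal/mol at ωB97X-D/def2-TZVP//B3LYP-D3(BJ)/def2-SVP in the gas phase, in electronic energy, between the separate, relaxed molecules of the two sides.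

That leaves the distance of each barrier from the reference. For the first single point, with B3LYP-D3(BJ)/def2-SVP as the reference, B3LYP/6-31G(d)//B3LYP-D3(BJ)/def2-SVP gives a barrier, counted from the separated molecules, that is 7.2 kcal/mol higher, in electronic energy in the gas phase. For the second, with B3LYP-D3(BJ)/def2-SVP as the reference, M06-2X/def2-TZVP//B3LYP-D3(BJ)/def2-SVP gives a barrier, counted from the separated molecules, that is 5.0 kcal/mol higher, in electronic energy in the gas phase. For the third, with B3LYP-D3(BJ)/def2-SVP as the reference, ωB97X-D/def2-TZVP//B3LYP-D3(BJ)/def2-SVP gives a barrier, counted from the separated molecules, that is 5.9 kcal/mol higher, in electronic energy in the gas phase.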